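`C=C/[CH:5]=[N+:2](\C)[CH2-:8].COC[C:9]#[CH:7]>>C=C[C@H:5]1[N:2](C)[CH2:8][CH:7]=[C:9]1COC`

`C=C/[CH:5]=[N+:2](\C)[CH2-:8].CO[C:9]#[CH:7]>>C=C[C@H:5]1[N:2](C)[CH2:8][CH:7]=[C:9]1OC`

One class holds both reactions shown: taken from left to right as drawn, either one is a 1,3-dipolar cycloaddition of an azomethine ylide to an alkyne.

Same in the methoxymethyl member and the methoxy member: the left-hand side holds the azomethine ylide, with a vinyl group on C5, a methyl group on N2, a formal plus charge on N2 and a formal minus charge on the methylene carbon C8. C5-N2 is drawn double there. Its partner is an alkyne, with C9 triple-bonded to C7 and a hydrogen on C7. The right-hand side of each member is one neutral molecule, a five-membered ring of N2, C5, C9, C7 and C8. Two bonds are new on that side: C5-C9 forms and C8-C7 forms. No bond between labelled atoms is gone, but C5-N2 drops to a single bond, and C9-C7 is a double bond in the ring. The formal charges on N2 and C8 are gone.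

One group changes, the one on C9. In the methoxymethyl member it is joined to C9 through its methylene carbon, with the oxygen one atom away from C9. In the methoxy member it is joined to C9 through the oxygen itself. On both sides of both members the group stands directly on C9, an atom whose bonds change: an alkyne carbon on the left, a ring carbon bonded to C5 and C7 on the right.

The four numbers rest on the structures optimised at B3LYP-D3(BJ)/def2-SVP; a difference of 1.0 kcal/mol or less is too close to call; above that, the lower reaction energy is the more negative or less positive one; for both members the reaction energy is taken between the separate, relaxed molecules of the two sides, right-hand side less left-hand side; what is compared throughout is the electronic reaction energy in the gas phase.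

For the reaction energy at B3LYP-D3(BJ)/def2-SVP the calculation returns -80.2 kcal/mol for the methoxymethyl member and -87.7 kcal/mol for the methoxy member: the methoxy member is lower in reaction energy by 7.5 kcal/mol.

At B3LYP-D3(BJ)/def2-TZVP, -71.8 kcal/mol is computed as the reaction energy of the methoxymethyl member, -80.2 kcal/mol as that of the methoxy member: a difference of 8.4 kcal/mol, and the methoxy member lies lower.

The difference, the methoxy member's reaction energy less the methoxymethyl member's, is what a formal exchange would cost or give: the methoxy member's reaction forwards together with the methoxymethyl member's backwards.

From B3LYP-D3(BJ)/def2-SVP to B3LYP-D3(BJ)/def2-TZVP, +8.4 kcal/mol is the shift of the methoxymethyl member's reaction energy and +7.5 kcal/mol that of the methoxy member's: the difference goes from -7.5 kcal/mol to -8.4 kcal/mol, a change of 0.9 kcal/mol.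

In this class, where 545 pairs of 374 reactions are counted, a pair's difference changes by a median of 0.5 kcal/mol, against 7.3 kcal/mol for a reaction energy alone, both as sizes; in eight pairs out of ten the change is 0.9 kcal/mol or less; for the 468 pairs that can be ranked at B3LYP-D3(BJ)/def2-SVP, the ranking at B3LYP-D3(BJ)/def2-TZVP is the same in 448, reversed in none and too close to call in 20; this pair was itself counted.

On a further pair from this class, the difference at B3LYP-D3(BJ)/def2-SVP is kept as the estimate at B3LYP-D3(BJ)/def2-TZVP, with 0.9 kcal/mol either way covering eight cases out of ten; in 448 of the 468 ranked pairs the lower member stays the same; for a single reaction energy the median shift is 7.3 kcal/mol, two times the difference's 0.5 kcal/mol or more; the 0.9 kcal/mol reflects how the differences scatter, not how accurate either level is.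

This pair's own difference changes by 0.9 kcal/mol between the two settings, within the rule's 0.9 kcal/mol; and the methoxy member keeps the lower reaction energy from B3LYP-D3(BJ)/def2-SVP to B3LYP-D3(BJ)/def2-TZVP.

How often such an estimate holds was counted on some computed cases of the class; for further cases it may hold less often.

With the geometries unchanged, a better level, ωB97M-V/def2-TZVP, gives reaction energies of -93.7 kcal/mol for the methoxy member and -84.7 kcal/mol for the methoxymethyl member.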